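The forecaster could see the drawn structures and the list of bonds that change. It could see no number from the calculation: no energy, no length. A synthetic chemist starts from the same drawing. The step on the page is `O=Cc1cccc[c:6]1-[c:3]1[n:1][o:8][c:5](=O)[o:4]1>>O=Cc1cccc[c:6]1[N:1]=[C:3]=[O:4].O=[C:5]=[O:8]`. The step drawn here, read from left to right, is a loss of carbon dioxide from a dioxazolone to an isocyanate (the Lossen type).

Take the left side. An aryl ring carries a formyl group, and the ring carbon right beside the formyl-bearing carbon holds the heterocycle. That ring carbon is C6. The heterocycle is a five-membered ring built from two carbons, one nitrogen and two oxygens. Going round it from the aryl side, C3 is bonded to N1, N1 to O8, O8 to C5, C5 to O4, and O4 back to C3. C5 also carries a carbonyl oxygen outside the ring. On the right side N1 sits on C6, and C3 stands between N1 and O4 as the middle carbon of the isocyanate. C5 leaves with O8 and its carbonyl oxygen as carbon dioxide. So one new bond forms, C6-N1, and three bonds break: C6-C3, N1-O8 and C5-O4. C3-O4 gains double-bond character, and so does O8-C5. The formyl group stands on the same ring carbon on both sides.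

The forecaster reasoned that N1-O8 would have to stretch well beyond its normal length before the aryl group began to slide over. It also expected the shift to need a bridged arrangement, with C6 held between C3 and N1. The forecaster judged that these two demands would set the barrier. The forecaster thought the formyl group would slightly disfavour migration of the aryl ring, since a migrating carbon richer in electrons would suit the bridge better. It expected that effect to be modest. From these considerations the forecaster inferred a single figure for the barrier. At the transition state the forecaster expected N1-O8 to be strongly stretched, since its rupture would lead the process. The forecaster expected C6-C3 to be lengthened too. The forecaster reasoned that bond breaking and forming would both be under way and still incomplete, and it concluded that the transition state would sit centrally along the path.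

Now the calculation. The search for the top of the climb ends on a structure with a single imaginary frequency of 408i cm-1. Unless something else is named, an energy here is an electronic energy at ωB97M-V/def2-TZVP on geometries from B3LYP-D3(BJ)/def2-SVP in the gas phase, and a barrier is counted from the minimum at the reactant end of the path. The chemist's first question is the height of that climb. The barrier in electronic energy above the minimum at the reactant end of the path in the gas phase, always with the saddle point and the minima on both sides as optimised at B3LYP-D3(BJ)/def2-SVP, comes to 38.6 kcal/mol at B3LYP-D3(BJ)/def2-SVP, 33.9 kcal/mol at B3LYP-D3(BJ)/def2-TZVP, 39.3 kcal/mol at ωB97X-D/6-311+G(d,p), 45.6 kcal/mol at ωB97X-D/def2-SVP and 41.0 kcal/mol at ωB97M-V/def2-TZVP. The blind forecast of 33.0 kcal/mol for the barrier in electronic energy above the minimum at the reactant end of the path at ωB97M-V/def2-TZVP//B3LYP-D3(BJ)/def2-SVP in the gas phase came out 8.0 kcal/mol too low. The overall balance of the step is a reaction energy in electronic energy between the minima at the two ends of the path at ωB97M-V/def2-TZVP//B3LYP-D3(BJ)/def2-SVP in the gas phase that comes to -45.6 kcal/mol.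

Now the bonds, one at a time, beginning with the link between nitrogen and oxygen in the ring. In the optimised structures N1-O8 comes with an N1-O8 distance of 1.40 Å at the reactant end of the path and an N1-O8 distance of 1.91 Å at the transition state. The forecast of 1.95 Å for N1-O8 came out 0.04 Å too long, which counts as a hit. Then comes C6-C3, with a C6-C3 distance of 1.47 Å at the reactant end of the path and a C6-C3 distance of 1.53 Å at the transition state. For the link between the two rings, the forecast of 1.85 Å for C6-C3 came out 0.32 Å too long. Two bonds complete the set. The ring bond C5-O4 appears with a C5-O4 distance of 1.39 Å at the reactant end of the path and a C5-O4 distance of 2.15 Å at the transition state. For the new bond, the calculation has a C6-N1 distance of 2.16 Å and a C6-N1 distance of 1.39 Å at the product end of the path.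

Charges are IAO charges and bond orders are Wiberg bond orders in the IAO basis, at B3LYP-D3(BJ)/def2-SVP. The two ring oxygens are worth a look, and the calculation has O4 with a charge of -0.30 e at the reactant end of the path and O4 with a charge of -0.47 e at the transition state. Beside them stand O8 with a charge of -0.21 e at the reactant end of the path and O8 with a charge of -0.29 e at the transition state.

How far has each bond come? N1-O8 stands at 64% of its change in bond order, and C5-O4 stands at 81% of its change in bond order. The forecaster's guess that N1-O8 rupture would lead the process does not hold, since C5-O4 is further along at the transition state. For the two bonds at C6, C6-N1 stands at 14% of its change in bond order, and C6-C3 stands at 20% of its change in bond order. On average the four forming and breaking bonds stand at 45% of their change in bond order. Where on the path does that put the top of the climb? The blind forecast that the transition state would be central holds: the saddle point is central.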